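Start with what the drawing tells you: `COC(=O)[C:8](C(C)=O)=[N+:4]=[N-:1].c1coc(C[C:9]#[CH:7])n1>>COC(=O)[C@:8]1(C(C)=O)[N:4]=[N:1][C:9](Cc2ncco2)=[CH:7]1`. On the left, C8 carries a methyl ester group and an acetyl group, and N4 joins it to the terminal N1. On the right, C7 is the alkyne end that bears a hydrogen, and C9 bears a methylene group joined to an oxazole ring. Which bonds must form? C8-C7 forms and N1-C9 forms. C7-C9 is drawn triple on the left and double on the right, and C8-N4 goes from double to single. The product holds a five-membered ring. The step drawn here, read from left to right, is a 1,3-dipolar cycloaddition of a diazo compound to an alkyne.

What is still open? How high is the barrier of this step, and from where is it counted? Does the number stay put when you move the zero, change the method or surround the molecules with a continuum?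

Let us fix the terms: here the level is ωB97M-V/def2-TZVP//B3LYP-D3(BJ)/def2-SVP in the gas phase, energies are told in electronic energy and a barrier is measured from the separated molecules, save where something else is named. For this step the calculation gives a barrier that comes to 23.0 kcal/mol above the separated molecules, in electronic energy at ωB97M-V/def2-TZVP//B3LYP-D3(BJ)/def2-SVP in the gas phase.

What if you count from the complex that the two partners form at the reactant end of the path? That zero gives a barrier that comes to 30.5 kcal/mol above the complex of the two partners, in electronic energy at ωB97M-V/def2-TZVP//B3LYP-D3(BJ)/def2-SVP in the gas phase. How far apart do the two zeros lie at the level of the geometries? Counted from the complex of the two partners the barrier in electronic energy at B3LYP-D3(BJ)/def2-SVP in the gas phase is 10.6 kcal/mol higher than counted from the separated molecules. Keep basis-set superposition in mind: with a double-zeta basis, partners that sit close use each other's basis functions, so the complex and the saddle point both come out a few kcal/mol too low relative to the separated molecules.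

Now hold the structures still and change the method. Level after level on the same structures (the saddle point and the minima on both sides, from B3LYP-D3(BJ)/def2-SVP), the barrier in electronic energy above the separated molecules in the gas phase reads 17.5 kcal/mol at B3LYP-D3(BJ)/def2-SVP, 16.0 kcal/mol at B3LYP-D3(BJ)/6-31G(d), 23.5 kcal/mol at M06-2X/6-311+G(d,p), 21.7 kcal/mol at ωB97X-D/def2-SVP and 23.0 kcal/mol at ωB97M-V/def2-TZVP. How far does each method move from the geometry's own level? Take them one by one. Set against B3LYP-D3(BJ)/def2-SVP, B3LYP-D3(BJ)/6-31G(d)//B3LYP-D3(BJ)/def2-SVP lowers the barrier, counted from the separated molecules, by 1.5 kcal/mol; both barriers are in electronic energy in the gas phase. Next in line: set against B3LYP-D3(BJ)/def2-SVP, M06-2X/6-311+G(d,p)//B3LYP-D3(BJ)/def2-SVP raises the barrier, counted from the separated molecules, by 6.0 kcal/mol; both barriers are in electronic energy in the gas phase. And the third: set against B3LYP-D3(BJ)/def2-SVP, ωB97X-D/def2-SVP//B3LYP-D3(BJ)/def2-SVP raises the barrier, counted from the separated molecules, by 4.2 kcal/mol; both barriers are in electronic energy in the gas phase.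

Last comes the medium. What does a continuum around the molecules do to the barrier? At B3LYP-D3(BJ)/def2-SVP, in electronic energy, a conductor-like polarizable continuum model of acetonitrile in place of the gas phase raises the barrier, counted from the separated molecules, by 2.0 kcal/mol. With the second model of that solvent, at B3LYP-D3(BJ)/def2-SVP, in electronic energy, the SMD (solvation model based on density) continuum model of acetonitrile in place of the gas phase moves the barrier, counted from the separated molecules, by 0.9 kcal/mol: the two values count as about the same. Now change the solvent: at B3LYP-D3(BJ)/def2-SVP, in electronic energy, a conductor-like polarizable continuum model of toluene in place of the gas phase raises the barrier, counted from the separated molecules, by 1.2 kcal/mol. And with its second model, at B3LYP-D3(BJ)/def2-SVP, in electronic energy, the SMD (solvation model based on density) continuum model of toluene in place of the gas phase moves the barrier, counted from the separated molecules, by 0.5 kcal/mol: the two values count as about the same.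

Where does the step lead, once the ring is closed? The path shows a reaction energy of -24.4 kcal/mol between the minima at the two ends of the path, in electronic energy at B3LYP-D3(BJ)/def2-SVP in the gas phase. The calculation finds a reaction energy of -29.4 kcal/mol between the minima at the two ends of the path, in electronic energy at ωB97M-V/def2-TZVP//B3LYP-D3(BJ)/def2-SVP in the gas phase.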